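Question: for the loss of `C=O` from `C=C1CN(C)CO1`, how high is the barrier at the level that gave the geometries, and what do the other levels give on those same structures?

Answer. Start with the structure as drawn, `C=[C:3]1C[N:6](C)[CH2:5][O:7]1`. The reactant is a five-membered ring. C3 carries an exocyclic methylene group and is bonded to the ring oxygen O7 and to a ring methylene carbon. That methylene carbon leads on to N6, which also bears a methyl group. C5 is a methylene unit held between N6 and O7.

The products are `[O:7]=[CH2:5]` and `C=[C:3]1C[N:6]1C`. To get there, C3-O7 breaks and C5-N6 breaks, which sets C5 and O7 free as one fragment. In that fragment C5-O7 rises to a double bond. N6-C3 forms, and this new bond closes a three-membered ring made of C3, the methylene carbon and N6. The exocyclic methylene group on C3 and the methyl group on N6 are drawn unchanged on both sides.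

At the saddle point the reacting atoms C3, N6, C5 and O7 form a ring of four atoms. The saddle point and the minima on both sides of it were optimised at B3LYP-D3(BJ)/def2-SVP; every other level enters as a single point on those structures.

Three things are open. How high is the barrier at the geometry's own level? What does the dispersion term do to it? What do the two levels with the other basis set give?

One convention comes before any energy: barriers are counted from the minimum at the reactant end of the path; unless something else is named they are given in electronic energy, in the gas phase, at B3LYP-D3(BJ)/def2-SVP.

For the loss of the C5-O7 fragment the calculation finds an 80.6 kcal/mol barrier in electronic energy above the minimum at the reactant end of the path at B3LYP-D3(BJ)/def2-SVP in the gas phase. The product side of the path lies at a 43.1 kcal/mol reaction energy in electronic energy between the minima at the two ends of the path at B3LYP-D3(BJ)/def2-SVP in the gas phase.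

Next, the same functional and basis set with the dispersion term left out. The climb comes out as an 80.8 kcal/mol barrier in electronic energy above the minimum at the reactant end of the path at B3LYP/def2-SVP//B3LYP-D3(BJ)/def2-SVP in the gas phase. As for the term itself, at B3LYP-D3(BJ)/def2-SVP, in electronic energy, the D3(BJ) dispersion term moves the barrier, counted from the minimum at the reactant end of the path, by 0.3 kcal/mol, which counts as about the same. The reaction energy there is a 41.8 kcal/mol reaction energy in electronic energy between the minima at the two ends of the path at B3LYP/def2-SVP//B3LYP-D3(BJ)/def2-SVP in the gas phase.

Now the first of the two remaining levels. The single points yield an 81.4 kcal/mol barrier in electronic energy above the minimum at the reactant end of the path at M06-2X/def2-TZVP//B3LYP-D3(BJ)/def2-SVP in the gas phase. Set against the geometry's own level, going from B3LYP-D3(BJ)/def2-SVP to M06-2X/def2-TZVP//B3LYP-D3(BJ)/def2-SVP, in electronic energy in the gas phase, moves the barrier, counted from the minimum at the reactant end of the path, by 0.9 kcal/mol, which counts as about the same. Between the two end minima this level has a 44.1 kcal/mol reaction energy in electronic energy between the minima at the two ends of the path at M06-2X/def2-TZVP//B3LYP-D3(BJ)/def2-SVP in the gas phase.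

The last level is taken in the same way. Its reaction energy is a 45.4 kcal/mol reaction energy in electronic energy between the minima at the two ends of the path at ωB97M-V/def2-TZVP//B3LYP-D3(BJ)/def2-SVP in the gas phase. For the saddle point it returns an 81.4 kcal/mol barrier in electronic energy above the minimum at the reactant end of the path at ωB97M-V/def2-TZVP//B3LYP-D3(BJ)/def2-SVP in the gas phase. Against the starting level, going from B3LYP-D3(BJ)/def2-SVP to ωB97M-V/def2-TZVP//B3LYP-D3(BJ)/def2-SVP, in electronic energy in the gas phase, moves the barrier, counted from the minimum at the reactant end of the path, by 0.9 kcal/mol, which counts as about the same.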